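`C[C:8](C)=[CH2:2].N[CH:6]=[O:1]`

Four atoms carry all the change at the saddle point: C8, C2, O1 and C6 stand in a ring of four reacting atoms. What goes in is `C[C:8](C)=[CH2:2]`, whose C8 bears two methyl groups and is doubly bonded to the methylene end C2, and `N[CH:6]=[O:1]`, whose C6 bears the amino group and is doubly bonded to O1. What comes out is `C[C:8]1(C)[C@@H:6](N)[O:1][CH2:2]1`. Reading the drawings, C8-C6 forms and C2-O1 forms. In the same step C8-C2 drops to a single bond, and C6-O1 drops to a single bond as well. The product as drawn is a saturated ring holding one oxygen atom, with the amino group on the carbon next to that oxygen.

How high is the saddle point above the two separate molecules? A height means nothing until its convention is fixed: energies are given in electronic energy at B3LYP-D3(BJ)/def2-SVP in the gas phase, unless something else is named, and a barrier is counted from the separated molecules. The geometries of the saddle point and of the minima on both sides were optimised at B3LYP-D3(BJ)/def2-SVP; every other level is a single point on those geometries. For this step the calculation finds a barrier in electronic energy above the separated molecules at B3LYP-D3(BJ)/def2-SVP in the gas phase that comes to 59.5 kcal/mol.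

What part of that number belongs to the dispersion term? Here, at B3LYP-D3(BJ)/def2-SVP, in electronic energy, the D3(BJ) dispersion term lowers the barrier, counted from the separated molecules, by 5.5 kcal/mol. With the term left out, the same structures yield a barrier in electronic energy above the separated molecules at B3LYP/def2-SVP//B3LYP-D3(BJ)/def2-SVP in the gas phase that comes to 65.0 kcal/mol.

What does the remaining level say of the same structures? Its single points give a barrier in electronic energy above the separated molecules at M06-2X/def2-TZVP//B3LYP-D3(BJ)/def2-SVP in the gas phase that comes to 62.8 kcal/mol. And which way, and by how much, against the geometry's own level? As computed, going from B3LYP-D3(BJ)/def2-SVP to M06-2X/def2-TZVP//B3LYP-D3(BJ)/def2-SVP, in electronic energy in the gas phase, raises the barrier, counted from the separated molecules, by 3.3 kcal/mol.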